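`C[C:2]1=[C:4](c2ccccc2F)[O:8][C:9](=[O:3])[C:1]1=[O:7]`

The reactant is a ring of five atoms: C2, C4, O8, C9 and C1. C2 carries a methyl group and a double bond to C4. C4 carries a fluorophenyl group and the ring oxygen O8. The neighbouring ring carbons C9 and C1 are both carbonyl carbons, with O3 on C9 and O7 on C1, so O8 and C1 are the two ring neighbours of C9. The step as drawn is `C[C:2]1=[C:4](c2ccccc2F)[O:8][C:9](=[O:3])[C:1]1=[O:7]>>C[C:2]([C:4](c1ccccc1F)=[O:8])=[C:1]=[O:7].[C-:9]#[O+:3]`. As drawn, from left to right, this step is a loss of carbon monoxide from a furan-2,3-dione to an alpha-oxoketene. Two bonds break, O8-C9 and C9-C1, and C9 leaves with O3 as carbon monoxide, with C9-O3 rising to a triple bond. In the open chain that stays behind, O8-C4 rises to a double bond, C2-C4 drops to a single bond and C1-C2 rises to a double bond, which gives a ketene at C1 beside a ketone at C4.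

The forecaster reasoned that the two bonds at C9 should break out of step. It reasoned that the double bond between C2 and C4 would push electron density toward O8 (a mistaken premise, since it is O8 that donates π density into that bond), so that O8-C9 should stretch first. The forecaster expected C9-C1 to give way next on the same slope, with a single transition state and no intermediate. The forecaster judged that the lost ring conjugation would be only partly repaid by new conjugation in the open chain, and it inferred the height of the barrier from that balance. The forecaster expected a transition state at the middle of the path because both bonds should be stretched before carbon monoxide could leave.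

Now the path itself. Barriers are counted from the minimum at the reactant end of the path; unless something else is named they are given in electronic energy, in the gas phase, at B3LYP-D3(BJ)/def2-SVP. The bond orders are of Wiberg's kind, in the IAO basis. The bonds to watch are O8-C9 and C9-C1: at 3% of the stretch of the path in which the bonds change the electronic energy at B3LYP-D3(BJ)/def2-SVP in the gas phase is 7.7 kcal/mol above the minimum at the reactant end of the path, with O8-C9 at 1.48 Å (bond order 0.88), C9-C1 at 1.64 Å (0.83).

Where does the transition state lie? The transition state lies at 52% of the stretch of the path in which the bonds change. As to its position, the blind forecast that the transition state would be central does not hold: judged by how far the bond changes have come, the transition state is late. The calculation gives a 34.0 kcal/mol barrier in electronic energy above the minimum at the reactant end of the path at B3LYP-D3(BJ)/def2-SVP in the gas phase. Beside it stands a 32.4 kcal/mol barrier in electronic energy above the minimum at the reactant end of the path at ωB97M-V/def2-TZVP//B3LYP-D3(BJ)/def2-SVP in the gas phase. Regarding the height of the climb, the blind forecast of 31.0 kcal/mol for the barrier in electronic energy above the minimum at the reactant end of the path at B3LYP-D3(BJ)/def2-SVP in the gas phase lies 3.0 kcal/mol under the calculated value.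

Do O8-C9 and C9-C1 change together or one after the other? At the transition state, C9-C1 is less advanced than O8-C9. O8-C9 is half changed at 26% of the stretch of the path in which the bonds change, and C9-C1 is half changed at 43% of that stretch. The blind forecast that O8-C9 would change before C9-C1 along the path holds: along the path C9-C1 lags behind O8-C9. The forecast that the path would run in one stage holds: the path has a single stage.

The same two bonds, O8-C9 and C9-C1, come up once more: at 74% of the stretch of the path in which the bonds change the electronic energy at B3LYP-D3(BJ)/def2-SVP in the gas phase is 32.4 kcal/mol above the minimum at the reactant end of the path, with O8-C9 at 2.30 Å (bond order 0.12), C9-C1 at 2.41 Å (0.13). The point at 74% of that stretch is not the path's end: its energy stands 8.5 kcal/mol above the minimum at the product end of the path. The calculation has a reaction energy in electronic energy between the minima at the two ends of the path at B3LYP-D3(BJ)/def2-SVP in the gas phase that comes to 23.9 kcal/mol. B3LYP-D3(BJ)/def2-SVP puts this step's reaction energy too high: on the same geometries ωB97M-V/def2-TZVP gives +16.4 kcal/mol.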